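`O=C[C:4](=[CH2:8])[CH2:1][S:2][C:9]#[N:5]>>O=C[C:4]([CH2:8][N:5]=[C:9]=[S:2])=[CH2:1]`

`C[Si](C)(C)C[C:4](=[CH2:8])[CH2:1][S:2][C:9]#[N:5]>>C[Si](C)(C)C[C:4]([CH2:8][N:5]=[C:9]=[S:2])=[CH2:1]`

As drawn, from left to right, either reaction is a [3,3]-sigmatropic rearrangement of an allylic cyanate or thiocyanate to an isocyanate or isothiocyanate.

The two structures differ at one place, the group on C4: the formyl member carries a formyl group there, and the (trimethylsilyl)methyl member carries a (trimethylsilyl)methyl group, a methylene joined to a silicon with three methyl groups. The rest of the skeleton is shared. C4 is double-bonded to the methylene C8 and single-bonded to the methylene C1, and C1 holds the thiocyanate through S2, with S2 joined to C9 and C9 triple-bonded to N5. In both reactions N5-C8 forms and S2-C1 breaks. C4-C8 drops to a single bond, while C1-C4 rises to a double bond. C9-S2 also rises to a double bond, and N5-C9 is drawn triple in the reactant and double in the product. At the transition state, the reacting atoms form a ring of six atoms: C1, S2, C9, N5, C8 and C4. The changed group hangs directly on C4, which keeps its three carbon neighbours and stands next to C1 and C8, the atoms where a bond breaks and a bond forms. Each product is an allylic isothiocyanate: C8 carries the nitrogen of the isothiocyanate, C1 is the end methylene of the double bond, and the changed group stays on C4.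

The numbers compared are barriers at B3LYP-D3(BJ)/def2-SVP in the gas phase; for either member a barrier is the height above the reactant at its lowest located minimum; both kinds of energy are computed on one set of geometries, optimised at B3LYP-D3(BJ)/def2-SVP, with the harmonic frequencies from there; a gap is called only where it is larger than 1.0 kcal/mol; a free energy here means 298.15 K and an ideal gas at 1 atm for every molecule.

In electronic energy the barrier is 20.1 kcal/mol for the formyl member and 18.4 kcal/mol for the (trimethylsilyl)methyl member; between the two lies a gap of 1.7 kcal/mol, the (trimethylsilyl)methyl member being the lower.

For the formyl member the barrier in free energy is 20.7 kcal/mol, for the (trimethylsilyl)methyl member it is 19.5 kcal/mol: the two lie 1.2 kcal/mol apart, and the (trimethylsilyl)methyl member has the lower barrier.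

With the change of the kind of energy the formyl member's barrier moves by +0.6 kcal/mol and the (trimethylsilyl)methyl member's by +1.1 kcal/mol; taken as the (trimethylsilyl)methyl member's barrier less the formyl member's, the gap is -1.7 kcal/mol in electronic energy and -1.2 kcal/mol in free energy, a move of 0.5 kcal/mol.

Across 206 counted pairs of 148 reactions in this class, 0.6 kcal/mol is the median size of a barrier's move and 0.4 kcal/mol that of a gap's; eight of ten gaps move by 1.1 kcal/mol or less; where the gap is called in electronic energy, in 141 pairs, the order holds in free energy in 125, turns in none and is too close to call in 16; the count takes in this pair too.

As for a further pair of this class, the gap in electronic energy carries over to free energy as it is, within 1.1 kcal/mol in eight cases of ten; against a gap's 0.4 kcal/mol, a barrier's own median move is 0.6 kcal/mol: more, but not twice as much; the 1.1 kcal/mol comes from the spread of the gaps' moves and says nothing of the error of the harmonic treatment.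

Worked on this pair: a move of 0.5 kcal/mol, within the allowance of 1.1 kcal/mol; the order of the two holds, with the (trimethylsilyl)methyl member the lower in electronic energy as in free energy.

How often such an estimate holds was counted on some computed cases of the class; for further cases it may hold less often.

With the geometries unchanged, a better level, ωB97M-V/def2-TZVP, gives electronic barriers of 27.9 kcal/mol for the formyl member and 28.1 kcal/mol for the (trimethylsilyl)methyl member. By those values the two barriers are too close to rank. In free energy, by the same corrections as above, they become 28.5 kcal/mol for the formyl member and 29.2 kcal/mol for the (trimethylsilyl)methyl member, so there the two barriers are too close to rank.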